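What changes in each of these two reactions as drawn, and what does the calculation give for them side by side?

`N[N:8]=[CH2:4]` and `C[NH:3][N:11]=[C:7]=O` are the starting structures of the first reaction, and `C[C:10](C)=[CH:12]O` and `N=[C:14]=[O:9]` are the starting structures of the second reaction.

The first reaction opens with a methylene end, C4, joined by a double bond to N8, and N8 carries an amino group. Its other starting structure is a chain: a methyl group sits on N3, N3 is bonded to H3 and to N11, N11 is joined by a double bond to C7, and C7 has a double bond to an oxygen atom. The hydrogens of the first reaction sit on C4, on the amino group at N8, on the methyl group at N3 and on N3 itself.

The second reaction opens with C10, which carries two methyl groups and is joined by a double bond to C12; C12 bears a hydroxyl group and one hydrogen. Its other starting structure is a short cumulated chain: a nitrogen that carries one hydrogen, a double bond from that nitrogen to C14, and a double bond from C14 to O9. The hydrogens of the second reaction sit on the methyl groups at C10, on C12, on the hydroxyl oxygen and on the nitrogen at C14.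

The product of the first reaction is `C/[N:3]=[N:11]/[C:7](=O)[N:8](N)[CH3:4]`. Two bonds form in the first reaction and one breaks. C4-H3 forms, and N8-C7 forms. N3-H3 breaks, and H3 moves from N3 to C4. N11-N3 rises to a double bond, C7-N11 drops to a single bond, and C4-N8 drops to a single bond. New in the drawing are a methyl group at C4, standing on N8 where the methylene end stood, a nitrogen-nitrogen double bond between N3 and N11, and a carbonyl carbon, C7, that links N11 to N8. The amino group stays on N8, the methyl group stays on N3, and the oxygen stays on C7. The product is an open chain.

The product of the second reaction is `[H]/N=[C:14]1/[O:9][C@@H:12](O)[C:10]1(C)C`. Two bonds form in the second reaction and none breaks. C10-C14 forms, and C12-O9 forms. C10-C12 drops to a single bond, and C14-O9 drops to a single bond. New in the drawing is a ring of four atoms: C10, C14, O9 and C12. O9 is now a ring oxygen with single bonds to C14 and C12. C14 keeps its double bond to the nitrogen, which stands outside the ring and keeps its hydrogen. C10 keeps its methyl groups, and C12 keeps its hydrogen and its hydroxyl group and is drawn as a stereocentre.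

The drawings share a few features. In each reaction a carbon in a cumulated chain, flanked by a nitrogen and an oxygen, takes a new bond to an atom of the other starting structure, and a double bond of that other structure drops to a single bond. They part in what the new bonds join. The first reaction joins carbon to nitrogen and carbon to hydrogen; the second reaction joins carbon to carbon and carbon to oxygen. The first reaction moves a hydrogen from a nitrogen to a carbon, while the second reaction leaves every hydrogen on the atom that carried it. The first reaction has four nitrogen atoms and one oxygen atom, the second reaction one nitrogen atom and two oxygen atoms.

Put next to each other, in the first reaction a hydrogen is among the atoms whose bonds form or break, in the second reaction none is; both start from two molecules and end as one; the two are paired because their electronic barriers lie within 5.0 kcal/mol, their heavy atoms within three, they share no molecule and are not of one class.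

At the saddle point of the first reaction the reacting atoms form a ring of six atoms, running H3, N3, N11, C7, N8, C4 and back to H3. At the saddle point of the second reaction the reacting atoms form a ring of four atoms, running C10, C14, O9, C12 and back to C10.

Each barrier is counted from the separated molecules; all stand at ωB97M-V/def2-TZVP on geometries from B3LYP-D3(BJ)/def2-SVP in the gas phase. Zero-point and thermal terms come from a frequency calculation at B3LYP-D3(BJ)/def2-SVP, at 298.15 K.

The barrier of the first reaction, kind by kind, in kcal/mol: 43.2 (electronic energy), 42.3 (with zero-point energy), 41.5 (enthalpy), 54.4 (free energy, harmonic, 1 atm), 52.7 (free energy, low modes after Grimme, 1 M).

The second reaction's barrier in kcal/mol: electronic energy 40.5; with zero-point energy 42.7; enthalpy 41.4; free energy (harmonic, 1 atm) 55.0; free energy (low modes after Grimme, 1 M) 53.3.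

Moving the standard state from 1 atm to 1 M lowers both free-energy barriers by 1.9 kcal/mol at 298.15 K (RT ln 24.46): in each reaction two molecules become one saddle point. The low modes' treatment after Grimme moves the first reaction's barrier by about +0.3 and the second's by about +0.2 kcal/mol in the last step, apart from the standard state.

In electronic energy the first reaction's barrier is the higher by 2.7 kcal/mol; in free energy (low modes after Grimme, 1 M) the two lie within 1.0 kcal/mol of each other: the gap has closed to within that mark. Zero-point energy gives -3.1, the step to enthalpy +0.5, the step to free energy -0.7 and the last step 0.0 kcal/mol to the first reaction's barrier less the second's: in sum -3.3 kcal/mol, from +2.7 kcal/mol in electronic energy to -0.6 kcal/mol in free energy (low modes after Grimme, 1 M); a plus raises the first reaction's barrier against the second's. No other step moves the gap as far as zero-point energy does; in 57 of every 100 pairs of this kind (a hydrogen at the changing bonds in one reaction alone; both from two molecules to one) chosen as this one is, computed alike, in which one step leads at all, the same step leads. Adding zero-point energy moves the first reaction's barrier by -0.9 and the second reaction's by +2.2 kcal/mol: the first reaction's step is the lower.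

N3-H3, the bond that breaks, sits on the nitrogen that bears the methyl group, right next to N11 of the cumulated chain.

The drawings show eight bonds to hydrogen at the start of the first reaction and nine at the start of the second. The first reaction has eight modes above 2,500 cm-1 in the two separate molecules and seven at the saddle point; the second has nine and nine; in both the first count equals the number of bonds to hydrogen atoms; in the first reaction one bond to hydrogen breaks, N3-H3, and one such mode is missing at the saddle point; in the second reaction none breaks and none is missing. The modes above 2,500 cm-1 move the first reaction's barrier by -5.3 and the second's by -0.1 kcal/mol: the first reaction's part is the lower; all other modes together move the first's by +4.4 and the second's by +2.3 kcal/mol. As in 67 of 100 pairs of this kind, the reaction with a hydrogen among the atoms whose bonds form or break has the lower zero-point step; this share is counted over all pairs of the kind, and asks only which zero-point step is the lower. The modes above 2,500 cm-1 are the stretches of the bonds to hydrogen; in the first reaction the hydrogen whose bond breaks has no such stretch at the saddle point, and that stretch's zero-point energy comes off the barrier; of the gap of 5.2 kcal/mol that the modes above 2,500 cm-1 put between the two zero-point steps, all other modes together close 2.1 kcal/mol again.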